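Which bonds have to be made and broken between the labelled atoms of `CCC[C:9](CCC)=[C:8]=O.C[C:1]#[CH:3]>>CCC[C:9]1(CCC)[C:8](=O)[C:1](C)=[CH:3]1`? C9-C3 and C8-C1 are the new bonds of the product side. C9-C8 drops to a single bond, and C1-C3 drops to a double bond. Each of these two atom pairs stays joined on the product side, so the drawing holds no bond that is lost outright.

As drawn, from left to right, this step is a [2+2] cycloaddition of a ketene with an alkyne to a cyclobutenone.

What are the two molecules on the left? The ketene is dipropylketene: C8 is doubly bonded to C9 and to the oxygen, and C9 carries the two propyl groups. The alkyne is propyne, whose triple bond joins C1, the carbon with the methyl group, to the terminal C3, the carbon with a hydrogen.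

What stands on the right? One molecule, with a four-membered ring of C9, C8, C1 and C3. C8 is its carbonyl carbon, and the ring's double bond lies between C1 and C3. C9 has four single bonds, two of them to the propyl groups.

How do the ends of the two molecules pair up? The propyl-bearing C9 of the ketene meets the hydrogen-bearing C3 of the alkyne, and the carbonyl carbon C8 meets the methyl-bearing C1. In the product, the methyl group stands on the ring carbon next to the carbonyl carbon.

The class is one in which two molecules become one; geometries, harmonic frequencies and energies are all computed at B3LYP-D3(BJ)/def2-SVP in the gas phase; for both reaction energies the reactant side's energy is taken off the product side's: a difference between the separate, relaxed molecules of the two sides.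

This step's reaction energy is -43.7 kcal/mol in electronic energy and -40.1 kcal/mol with zero-point energy: a correction of +3.6 kcal/mol.

Every vibration keeps some energy even at absolute zero, its zero-point energy; where two molecules join, part of their translation and rotation turns into new vibrations, which add to the product side's zero-point energy.

Over 22,029 computed steps of every class in which two molecules become one (up to 28 non-hydrogen atoms), the corrections have their median at +4.5 kcal/mol; +3.4 kcal/mol to +5.6 kcal/mol holds four in five; for a step whose class is not counted, that gives: electronic reaction energy plus 4.5 kcal/mol, margin 1.1 kcal/mol. That margin comes from the classes counted, most of them cycloadditions, and holds less often outside them.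

The 76 steps counted for this class have their median correction at +4.0 kcal/mol, and four in five of the corrections lie between +3.5 kcal/mol and +5.2 kcal/mol; the step told here stands inside that range.

For a further step of the class: add 4.0 kcal/mol to its electronic reaction energy to obtain the one with zero-point energy; margin 1.2 kcal/mol, as far as that range reaches from the median; neither margin says how accurate a reaction energy is at this level: each measures the spread of the correction.

On this step, by the count of molecules alone, -43.7 kcal/mol plus 4.5 kcal/mol gives -39.2 kcal/mol, 0.9 kcal/mol from the computed -40.1 kcal/mol: inside the count's margin of 1.1 kcal/mol.

With the class's median instead, -43.7 kcal/mol plus 4.0 kcal/mol makes -39.7 kcal/mol, 0.4 kcal/mol away from the computed -40.1 kcal/mol, inside the class's margin of 1.2 kcal/mol; on this step the class's rule is the closer of the two.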